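`C[C:9]1(N)[C:1](=O)[CH2:5][CH2:3]1`

Two ring bonds have to go in this step: C9-C1 breaks, and C3-C5 breaks. Of the four ring bonds of `C[C:9]1(N)[C:1](=O)[CH2:5][CH2:3]1`, the other two stay: C9-C3 rises to a double bond, and C5-C1 rises to a double bond. The four-membered carbon ring of the starting ketone is thereby cut into two pieces. C9, which bears the methyl and the amino group, leaves with the methylene C3 as `C[C:9](N)=[CH2:3]`; the carbonyl carbon C1 leaves with the methylene C5 as `O=[C:1]=[CH2:5]`. The whole change reads `C[C:9]1(N)[C:1](=O)[CH2:5][CH2:3]1>>C[C:9](N)=[CH2:3].O=[C:1]=[CH2:5]`. At the saddle point the reacting atoms form a ring of four atoms, namely C9, C1, C5 and C3.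

The saddle point and the minima on either side of it were optimised at B3LYP-D3(BJ)/def2-SVP in the gas phase. Every other level discussed below is a single point on those geometries. This leaves several questions for the case at hand. How high is the climb from the ketone to the saddle point at the level of the geometries? What do the other two levels give for the same climb? What does each give for the energy between the two ends of the path? By how much does each of them stand apart from the level of the geometries?

A convention is needed before any energy is quoted: barriers are counted from the minimum at the reactant end of the path; unless something else is named they are given in electronic energy, in the gas phase, at B3LYP-D3(BJ)/def2-SVP. For the cleavage of the ring, on the geometries optimised at B3LYP-D3(BJ)/def2-SVP, the saddle point's and those of the minima on both sides, the barrier in electronic energy above the minimum at the reactant end of the path in the gas phase comes to 50.5 kcal/mol at B3LYP-D3(BJ)/def2-SVP, 51.1 kcal/mol at B3LYP/def2-SVP and 53.5 kcal/mol at M06-2X/def2-TZVP.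

The reaction energies form a separate matter. At the level of the geometries the calculation finds a reaction energy in electronic energy between the minima at the two ends of the path at B3LYP-D3(BJ)/def2-SVP in the gas phase that comes to 14.8 kcal/mol. The variant lacking the dispersion term yields a reaction energy in electronic energy between the minima at the two ends of the path at B3LYP/def2-SVP//B3LYP-D3(BJ)/def2-SVP in the gas phase that comes to 13.6 kcal/mol. The third level returns a reaction energy in electronic energy between the minima at the two ends of the path at M06-2X/def2-TZVP//B3LYP-D3(BJ)/def2-SVP in the gas phase that comes to 14.2 kcal/mol.

What remains is the distance of each single-point barrier from the reference, taken in the same order of levels. For the first of them, set against B3LYP-D3(BJ)/def2-SVP, B3LYP/def2-SVP//B3LYP-D3(BJ)/def2-SVP moves the barrier, counted from the minimum at the reactant end of the path, by 0.6 kcal/mol, which counts as about the same, both in electronic energy in the gas phase. For the other, set against B3LYP-D3(BJ)/def2-SVP, M06-2X/def2-TZVP//B3LYP-D3(BJ)/def2-SVP raises the barrier, counted from the minimum at the reactant end of the path, by 3.0 kcal/mol, both in electronic energy in the gas phase.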